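Same atoms, same bonds, same stereocentres on both sides of this step. `C(C(N1CCNCC1)=O)[C:1]1([C@@H:4]2[N:7](S(=O)(=O)c3ccc(cc3)Cl)[C@@H:3]([CH2:6][CH2:8][CH2:5]2)[CH2:2]C)CC1` The moving part is the saturated ring C3-C6-C8-C5-C4-N7, with N7 carrying the chlorophenyl sulfonyl group. C3 carries an ethyl group through C2, and C4 carries a cyclopropane ring through C1, with an acetamide arm running from C1 out to a piperazine. The motion is a piperidine ring passing out of its chair. The chair is the one in which C2 on C3 is axial and C1 on C4 is axial. Whether this chair is the lower of the two was not computed. Both energies and geometries were obtained with the neural network potential OrbMol v2.

Working from the drawing alone, the forecaster saw the ethyl group on C3 and C1 on C4 lying axial on the same ring face, flanking N7, and judged this chair unusually strained. The flattened sulfonyl nitrogen seemed to hold them there, since equatorial placement would press them into the sulfonyl oxygens and the aryl ring. C1 was quaternary and its acetamide arm added crowding, so the contact with C2 had probably splayed the ring already near N7. Taking an ordinary ring of this kind as the baseline, the forecaster looked for discounts: the almost planar nitrogen offered less torsional resistance around its ring bonds, and twisting let C3 and C4 swing their groups apart before the top, which lifted the start relative to the transition region. Some costs pushed back, as C6, C8 and C5 still had to pass through eclipsing, the moving groups pressed on the sulfonyl group, the cyclopropyl unit resisted turning toward the sulfonyl plane, and the aryl ring perhaps needed to reorient. On balance the forecaster settled on a barrier clearly under the ordinary value, with the twist-boat only a little above the chair or about level with it.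

Now the calculation. The potential mimics ωB97M-V with def2-TZVPD. Ring shape first, energy after. The ring sets out as a chair and ends as a twist-boat. At the top the ring's puckering amplitude comes to 0.48 Å; it is 0.52 Å in the chair and 0.71 Å in the twist-boat. The angle sum at N7 moves from about 350° through 353° at the top to about 355°. Barriers start from the first minimum, as gas-phase electronic energy. The step costs a 6.9 kcal/mol barrier. The barrier is that of a single initial conformer. The end lies at -0.1 kcal/mol against the start, which counts as level. Scoring the forecast, for the barrier the guess came to 7.0 kcal/mol, 0.1 kcal/mol too high. This is the first leg of a ring inversion; the way on to the other chair was not computed.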